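Halogens, methylene arms and ring hydrogens stand guard beside the bond we care about in each of today's three drawings, and we begin with them. The step, each time, is the passage of two joined aromatic rings through one plane. We sketch each pair at the board, name what hangs on it, and only then turn to energies. The energies and structures are those of a neural network potential, OrbMol v2. We read every pair the same way: the neighbours of the bond, who meets whom in the passage, the angle between the rings, then the hydrogens that meet.

The first drawing is `COc1ccccc1N1CCN([CH2:1][c:2]2cc[cH:3][n:5]2-[c:8]2[c:4](Cl)cc(Cl)c[cH:6]2)CC1`, case A. Bond N5-C8 joins the nitrogen of a pyrrole to a phenyl ring, and a second chlorine sits on that phenyl ring opposite the bond. The methylene on the pyrrole leads to a piperazine, whose far nitrogen carries a methoxyphenyl group. Next to the axis of case A, C3 bears a hydrogen, C2 bears a methylene carbon, C6 bears a hydrogen and C4 bears a chlorine. Going through the plane brings C2 of case A past C6 and C3 past C4. The angle between the two ring planes of case A moves from about 75° through 2° at the saddle point to about 75°. Where C2 of case A passes C6, the nearest approach is H1···H6 at 1.93 Å.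

The second drawing is `COc1ccccc1N1CCN(C(=O)C[CH2:15][c:16]2c3cc(C)ccc3[nH:13][c:12]2-[c:11]2[cH:9]ccc[c:14]2Br)CC1`, case B. Bond C12-C11 joins an indole to a phenyl ring, and the benzene part of the indole carries a methyl group. An amide carbonyl ends the chain on the indole and ties it to a piperazine, again with a methoxyphenyl group at its far nitrogen. Of the four atoms beside the axis of case B, C14 bears a bromine, C9 bears a hydrogen, C16 bears a methylene carbon and N13 bears a hydrogen. Going through the plane brings C16 of case B past C9 and N13 past C14. The twist of one ring against the other of case B moves from about 55° through 1° at the saddle to about 60°. Where C16 of case B passes C9, H15···H9 closes to 1.83 Å in the transition state.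

The third drawing is `CCC[CH2:23]C[c:24]1nc(N)[n:21](CC(=O)Nc2ccc(C)cc2)[c:17]1-[c:20]1[c:18](Br)ccc[cH:22]1`, case C. Bond C17-C20 joins an imidazole to a phenyl ring. The imidazole carries an amino group on the carbon between its nitrogens; one arm is an acetamide ending in a methylphenyl ring, and the other is a straight alkyl chain. Next to the axis of case C, C18 bears a bromine, C22 bears a hydrogen, C24 bears a methylene carbon and N21 bears a methylene carbon. In the flat form of case C C24 lines up with C22, and N21 with C18. In the form it leaves the angle between the two ring planes of case C is about 80°, at the transition state 16°, in the form it reaches about 70°. On the edge where C24 of case C faces C22, the closest contact at the saddle point is H23···H22 at 1.94 Å.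

All three drawings now stand side by side on the board, each with a halogen beside its axis. The potential stands in for ωB97M-V with def2-TZVPD. With the method on the board, we turn from the drawings to the energies. How do the barriers rank? Numbers mean gas-phase electronic energy, counted from the starting form. We write down a barrier of 8.2 kcal/mol for case B and a barrier of 14.8 kcal/mol for case A. Beside them we write a barrier of 23.7 kcal/mol for case C. A single starting conformer stands behind each barrier. We set the three numbers in one column on the board. The barriers rise in the order case B, case A, case C. Next we set each final form against its start. End minus start of case A comes to 0.4 kcal/mol, and the two count as level. Counted from the start, the final form of case B is 1.5 kcal/mol higher. End minus start of case C is 0.5 kcal/mol, too little to call one the lower. These are different molecules, so a gap in barrier need not come from the axis alone. We keep that caution written beside all three drawings. Each molecule has one located transition state here, and others may exist.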